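Notes on the sulfine step, structures first: `C[C:9](C)=[S+:5][O-:6].COC(=O)[C:3]#[C:7]C(F)(F)F>>COC(=O)[C:3]1=[C:7](C(F)(F)F)[C:9](C)(C)[S:5][O:6]1`. C9 carries two methyl groups and is double-bonded to S5, and S5 carries O6. In the other partner, C3 bears the ester group, C7 bears the trifluoromethyl group, and a triple bond joins C3 and C7.

As drawn, from left to right, this step is a 1,3-dipolar cycloaddition of a sulfine (a thiocarbonyl oxide) to an alkyne.

C9-C7 and O6-C3 are the new bonds, so C3, C7, C9, S5 and O6 close a ring of five atoms. C9-S5 drops to a single bond, and C7-C3 is drawn as a double bond in the product.

How high should this be from the drawing alone? The forecaster reasoned that the ester and trifluoromethyl groups would lower the alkyne's empty pi orbital. It reasoned that this would make the alkyne a willing partner. The two methyl groups on C9 were expected to push the barrier up somewhat. The forecaster judged the sulfine to be only a modestly stabilised dipole.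

For the overall energy, the forecaster reasoned that two pi bonds would be traded for a new carbon-carbon and a new carbon-oxygen single bond. Loss of the sulfine's charge separation should add to the drive. The weak sulfur-oxygen bond in the ring should take some of it back. The forecaster expected a clearly downhill step.

Convention for everything below: energies are given in electronic energy at ωB97M-V/def2-TZVP//B3LYP-D3(BJ)/def2-SVP in the gas phase, unless something else is named, and a barrier is counted from the separated molecules.

The saddle point stands at a 16.6 kcal/mol barrier in electronic energy above the separated molecules at ωB97M-V/def2-TZVP//B3LYP-D3(BJ)/def2-SVP in the gas phase. The blind forecast of 15.0 kcal/mol for the barrier in electronic energy above the separated molecules at ωB97M-V/def2-TZVP//B3LYP-D3(BJ)/def2-SVP in the gas phase lies 1.6 kcal/mol under the calculated value and counts as a hit.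

Now the kinds of energy, one at a time. Zero-point energy gives a 17.7 kcal/mol barrier in electronic energy with zero-point energy above the separated molecules at ωB97M-V/def2-TZVP//B3LYP-D3(BJ)/def2-SVP in the gas phase.

The enthalpy of activation is the heat content of the saddle point minus that of the separated molecules, with vibrational, rotational and translational terms counted at the chosen temperature.

The calculation has a 17.1 kcal/mol barrier in enthalpy above the separated molecules at ωB97M-V/def2-TZVP//B3LYP-D3(BJ)/def2-SVP in the gas phase. On the geometry's own level, going from electronic energy to enthalpy at B3LYP-D3(BJ)/def2-SVP in the gas phase moves the barrier, counted from the separated molecules, by 0.5 kcal/mol, which counts as about the same.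

The next kind is free energy, with a 32.7 kcal/mol barrier in free energy (harmonic, 1 atm) above the separated molecules at ωB97M-V/def2-TZVP//B3LYP-D3(BJ)/def2-SVP in the gas phase. For the same step on the geometry's own level, going from electronic energy to free energy (harmonic, 1 atm) at B3LYP-D3(BJ)/def2-SVP in the gas phase raises the barrier, counted from the separated molecules, by 16.1 kcal/mol.

The treatment of low modes comes next and yields a 32.7 kcal/mol barrier in free energy (low modes after Grimme, 1 atm) above the separated molecules at ωB97M-V/def2-TZVP//B3LYP-D3(BJ)/def2-SVP in the gas phase. Its shift is this: going from electronic energy to free energy (low modes after Grimme, 1 atm) at B3LYP-D3(BJ)/def2-SVP in the gas phase raises the barrier, counted from the separated molecules, by 16.0 kcal/mol.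

Then the standard state. The harmonic treatment gives a 30.8 kcal/mol barrier in free energy (harmonic, 1 M) above the separated molecules at ωB97M-V/def2-TZVP//B3LYP-D3(BJ)/def2-SVP in the gas phase. With the low modes treated, the step has a 30.8 kcal/mol barrier in free energy (low modes after Grimme, 1 M) above the separated molecules at ωB97M-V/def2-TZVP//B3LYP-D3(BJ)/def2-SVP in the gas phase.

Now the same geometries under other levels: the barrier in electronic energy above the separated molecules in the gas phase, always with the saddle point and the minima on both sides as optimised at B3LYP-D3(BJ)/def2-SVP, comes to 6.1 kcal/mol at B3LYP-D3(BJ)/def2-SVP, 9.2 kcal/mol at M06-2X/6-31G(d), 6.0 kcal/mol at PBE0-D3(BJ)/def2-SVP, 14.7 kcal/mol at PBE0-D3(BJ)/def2-TZVP and 16.6 kcal/mol at ωB97M-V/def2-TZVP.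

One by one, set against B3LYP-D3(BJ)/def2-SVP, M06-2X/6-31G(d)//B3LYP-D3(BJ)/def2-SVP raises the barrier, counted from the separated molecules, by 3.1 kcal/mol, both in electronic energy in the gas phase. Next, set against B3LYP-D3(BJ)/def2-SVP, PBE0-D3(BJ)/def2-SVP//B3LYP-D3(BJ)/def2-SVP moves the barrier, counted from the separated molecules, by 0.1 kcal/mol, which counts as about the same, both in electronic energy in the gas phase. Finally, set against B3LYP-D3(BJ)/def2-SVP, PBE0-D3(BJ)/def2-TZVP//B3LYP-D3(BJ)/def2-SVP raises the barrier, counted from the separated molecules, by 8.6 kcal/mol, both in electronic energy in the gas phase.

The ring product closes the path.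

The path ends with a reaction energy in electronic energy between the minima at the two ends of the path at ωB97M-V/def2-TZVP//B3LYP-D3(BJ)/def2-SVP in the gas phase that comes to -44.9 kcal/mol.

The geometry's own level gives a reaction energy in electronic energy between the minima at the two ends of the path at B3LYP-D3(BJ)/def2-SVP in the gas phase that comes to -51.6 kcal/mol.

The two sides have a reaction energy in electronic energy between the separate, relaxed molecules of the two sides at ωB97M-V/def2-TZVP//B3LYP-D3(BJ)/def2-SVP in the gas phase that comes to -53.6 kcal/mol.

The blind forecast of -46.0 kcal/mol for the reaction energy in electronic energy between the separate, relaxed molecules of the two sides at ωB97M-V/def2-TZVP//B3LYP-D3(BJ)/def2-SVP in the gas phase lies 7.6 kcal/mol over the calculated value.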